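A: Start with the reactant of the first member, `COc1cccc([C:1]2=[C:4](Cl)[C:6](=O)[C:9](=[O:3])[N:8]2C)c1`. It is a five-membered ring.

B: What sits where?

A: N8 carries a methyl group. C9 and C6 are neighbouring carbonyl carbons, C4 carries the chlorine, and C1 carries the 3-methoxyphenyl group.

B: And what must happen to it?

A: The step as drawn is `COc1cccc([C:1]2=[C:4](Cl)[C:6](=O)[C:9](=[O:3])[N:8]2C)c1>>COc1cccc(/[C:1]([C:4](Cl)=[C:6]=O)=[N:8]\C)c1.[C-:9]#[O+:3]`. N8-C9 breaks and C9-C6 breaks. C9 leaves with O3 as carbon monoxide. C1-C4 drops to a single bond, while N8-C1 and C6-C4 each rise to a double bond and C9-O3 rises to a triple bond.

B: What is the other member?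

A: It is `C[N:8]1[C:9](=[O:3])[C:6](=O)[C:4](Cl)=[C:1]1c1c(F)c(F)c(F)c(F)c1F`, the same ring with pentafluorophenyl on C1.

B: Where does that change sit relative to the reacting atoms?

A: C1 is an end of neither breaking bond. It is bonded to N8, which loses its bond to C9.

B: What would one expect from the structures alone?

A: The forecaster pictured the nitrogen lone pair pushing into C1 as N8-C9 breaks. It reasoned that electron density would flow from N8 through C1 at the transition state, and that a strongly withdrawing aryl on C1 should stabilize that shift. The forecaster expected the twisted pentafluorophenyl ring to have little conjugation to lose. The 3-methoxyphenyl ring was thought to conjugate with the C1-C4 double bond and to give up part of that on the way to the transition state. The forecaster concluded that the pentafluorophenyl member would have the lower barrier, and that neither effect would be large.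

B: And the barriers?

A: What follows is electronic energy at ωB97M-V/def2-TZVP on geometries from B3LYP-D3(BJ)/def2-SVP in the gas phase wherever nothing else is named, with each barrier counted from the reactant at its lowest located minimum. The blind forecast that the pentafluorophenyl member would have the lower barrier holds: the barrier in electronic energy above the reactant at its lowest located minimum at ωB97M-V/def2-TZVP//B3LYP-D3(BJ)/def2-SVP in the gas phase for the pentafluorophenyl member, 45.6 kcal/mol, is lower than that for the 3-methoxyphenyl member, 47.8 kcal/mol.

B: How far apart do they stand?

A: The barrier in electronic energy above the reactant at its lowest located minimum at ωB97M-V/def2-TZVP//B3LYP-D3(BJ)/def2-SVP in the gas phase of the 3-methoxyphenyl member lies 2.2 kcal/mol above that of the pentafluorophenyl member. On that gap, the blind forecast of 1.5 kcal/mol for the gap by which the pentafluorophenyl member would lie below the other, both barriers taken in electronic energy above the reactant at its lowest located minimum at ωB97M-V/def2-TZVP//B3LYP-D3(BJ)/def2-SVP in the gas phase, came out 0.7 kcal/mol too small, which counts as a hit.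

B: Now the saddle points. Begin at the nitrogen next to C1, then take the carbon-carbon bond.

A: The 3-methoxyphenyl member shows 2.16 Å for N8-C9 and 2.32 Å for C9-C6 at the transition state of the 3-methoxyphenyl member. The pentafluorophenyl member shows 2.17 Å for N8-C9 and 2.27 Å for C9-C6 at the transition state of the pentafluorophenyl member.

B: How do the two compare in the progress of those bonds?

A: The bond orders are of Wiberg's kind, in the IAO basis, at B3LYP-D3(BJ)/def2-SVP. The two members are about the same in the N8-C9 distance, the mean share of their change in bond order that the two breaking bonds have made and the synchronicity, all at the transition state.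

B: And C9-C6 on its own?

A: C9-C6 at the transition state of the 3-methoxyphenyl member, 2.32 Å, is longer than that bond at the transition state of the pentafluorophenyl member, 2.27 Å.

B: Where do the saddle points stand on the path?

A: The transition state is late in both members.

B: And where does the step end?

A: On the product side, the reaction energy in electronic energy between the separate, relaxed molecules of the two sides at ωB97M-V/def2-TZVP//B3LYP-D3(BJ)/def2-SVP in the gas phase for the pentafluorophenyl member, 33.5 kcal/mol, is lower than that for the 3-methoxyphenyl member, 36.7 kcal/mol.

B: What do the barriers look like at the level of the geometries?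

A: The barrier in electronic energy above the reactant at its lowest located minimum at B3LYP-D3(BJ)/def2-SVP in the gas phase for the pentafluorophenyl member, 48.2 kcal/mol, is lower than that for the 3-methoxyphenyl member, 51.1 kcal/mol.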